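The forecaster had only the drawn structures, the bonds that change, and the name of the method and the medium; no length, bond order or energy of the calculation was available to it. The reactants are `C[CH:8]=[CH2:2]` and `CC(C)(C)[C:5]#[CH:3]`, the products `C[C:8]#[CH:2]` and `CC(C)(C)[CH:5]=[CH2:3]`. In the drawn structures C8 carries a methyl group and H8, C2 carries H2, C5 carries the tert-butyl group, and C3 is the terminal carbon of the triple bond. C8-H8 breaks and C2-H2 breaks, while C5-H8 forms and C3-H2 forms. At the saddle point the reacting atoms C8, H8, C5, C3, H2 and C2 make a ring of six atoms.

The forecaster reasoned that an alkene and an alkyne are exchanged for another alkene and alkyne of very similar substitution, and it thought that each partner has one alkyl group on the internal carbon and a terminal carbon beside it. It expected the two sides to lie close in energy. On that ground the transition state should be central, with both hydrogens roughly in the middle between the carbons that give and take them. For the barrier, the forecaster argued that strong vinylic bonds to hydrogen would have to be stretched, that the propene unit would have to develop triple-bond character, and that the alkyne would have to bend. The forecaster thought that these stronger bonds would push the value above that of a transfer from an alkane to an alkene. It also thought that the in-plane pi bond of the alkyne would be a more reactive place to receive the hydrogens. For the lengths, the forecaster assumed that a hydrogen shared between two carbons would show the distances typical of a symmetric transfer. It expected the tert-butyl group on C5 to hold H8 back slightly, so that C8-H8 should be somewhat shorter than a strict midpoint would require. The transfer of H2 to C3 might in its view be slightly further along, and the forecaster judged that the difference between the two should be small.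

The RGD1 data set gives the saddle point and the energies: electronic energies at B3LYP-D3/TZVP in the gas phase, each side as the set optimised it, each molecule on its own. Ours, on the set's geometries, are the bond orders (Wiberg, IAO basis) and the IAO charges, at B3LYP-D3(BJ)/def2-SVP. The set assigned the saddle point to this reaction with a trained classifier, and it reports no path followed from it at a DFT level.

The geometry of the ring comes first. The optimised saddle point has C3-H2 measuring 1.37 Å at the transition state; the forecast of 1.37 Å for C3-H2 was exactly right, which counts as a hit. On the internal side of the ring it has C8-H8 measuring 1.37 Å. For this breaking bond, the forecast of 1.35 Å for C8-H8 was 0.02 Å too short, which counts as a hit. The remaining two contacts are C5-H8 measuring 1.35 Å and C2-H2 measuring 1.36 Å. The bond orders then say how far each bond has come: C5-H8 has made 50% of its change in bond order, and C3-H2 has made 48% of its change in bond order. On the breaking side, C8-H8 has made 52% of its change in bond order, and C2-H2 has made 50% of its change in bond order. The two carbon-carbon bonds of the ring show a C8-C2 bond order of 2.28 and a C5-C3 bond order of 2.28. The four forming and breaking bonds have made 50% of their change in bond order on average, with a synchronicity of 0.99 at the transition state. As to where the saddle point lies between the two sides, the blind forecast that the transition state would be central holds: the saddle point is central.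

The energies come next. The two sides differ by a reaction energy of -0.1 kcal/mol. The back reaction meets a reverse barrier of 54.9 kcal/mol above the separate products. In the forward direction the calculation gives a barrier of 54.7 kcal/mol above the separate reactants; the blind forecast of 60.0 kcal/mol for the barrier was 5.3 kcal/mol too high.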